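`[H]/[N:1]=[N:3]\[C:5](C)(C)[C:4](C)=O`

Two bonds carry this rearrangement: C5-C4 breaks and C4-N3 forms. In the reactant `[H]/[N:1]=[N:3]\[C:5](C)(C)[C:4](C)=O` the acetyl carbon C4 is attached to the quaternary carbon C5, which also bears two methyl groups and the nitrogen N3 of an N1-N3 double bond whose outer nitrogen N1 holds a hydrogen. In the product `[H]/[N:1]=[N+:3](/[C:4](C)=O)[C-:5](C)C` the acetyl group stands on N3. As drawn, N3 then carries a formal positive charge and C5, left with its two methyl groups, a formal negative one. The acetyl group thus passes from one atom to its direct neighbour, and the whole change reads `[H]/[N:1]=[N:3]\[C:5](C)(C)[C:4](C)=O>>[H]/[N:1]=[N+:3](/[C:4](C)=O)[C-:5](C)C`.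

At the saddle point the three atoms C4, C5 and N3 form a ring, while the N1-N3 bond, which also changes according to the computed bond orders, lies outside that ring. All stationary points were optimised at B3LYP-D3(BJ)/def2-SVP, and every other level discussed below enters as a single point on those structures.

What remains open from the drawings alone is a matter of size. How high is the barrier for moving an acetyl group across a three-membered arrangement of atoms? How does the charge-separated product compare in energy with the neutral reactant? And how far does each answer depend on the level chosen? For what follows, energies are given in electronic energy at B3LYP-D3(BJ)/def2-SVP in the gas phase, unless something else is named, and a barrier is counted from the minimum at the reactant end of the path.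

For the climb to the saddle point, the geometry's own level yields a 42.7 kcal/mol barrier in electronic energy above the minimum at the reactant end of the path at B3LYP-D3(BJ)/def2-SVP in the gas phase. The accompanying balance between the two ends is a reaction energy of 9.7 kcal/mol in electronic energy between the minima at the two ends of the path at B3LYP-D3(BJ)/def2-SVP in the gas phase.

The closest relative by name comes next. It returns a 41.7 kcal/mol barrier in electronic energy above the minimum at the reactant end of the path at B3LYP/def2-SVP//B3LYP-D3(BJ)/def2-SVP in the gas phase. The product side comes out as a reaction energy of 8.5 kcal/mol in electronic energy between the minima at the two ends of the path at B3LYP/def2-SVP//B3LYP-D3(BJ)/def2-SVP in the gas phase.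

The two remaining levels share a basis set of their own. The first of them assigns the step a 46.1 kcal/mol barrier in electronic energy above the minimum at the reactant end of the path at M06-2X/def2-TZVP//B3LYP-D3(BJ)/def2-SVP in the gas phase. In terms of the difference, set against B3LYP-D3(BJ)/def2-SVP, M06-2X/def2-TZVP//B3LYP-D3(BJ)/def2-SVP raises the barrier, counted from the minimum at the reactant end of the path, by 3.3 kcal/mol, both in electronic energy in the gas phase. Its value for the overall change is a reaction energy of 12.3 kcal/mol in electronic energy between the minima at the two ends of the path at M06-2X/def2-TZVP//B3LYP-D3(BJ)/def2-SVP in the gas phase.

The last level of the series has a 48.2 kcal/mol barrier in electronic energy above the minimum at the reactant end of the path at ωB97M-V/def2-TZVP//B3LYP-D3(BJ)/def2-SVP in the gas phase. Between the minima it finds a reaction energy of 14.8 kcal/mol in electronic energy between the minima at the two ends of the path at ωB97M-V/def2-TZVP//B3LYP-D3(BJ)/def2-SVP in the gas phase. As for the barrier's difference from the starting value, set against B3LYP-D3(BJ)/def2-SVP, ωB97M-V/def2-TZVP//B3LYP-D3(BJ)/def2-SVP raises the barrier, counted from the minimum at the reactant end of the path, by 5.5 kcal/mol, both in electronic energy in the gas phase.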